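`C[S@@:8](=[N:7]C(=O)CC#N)[C:1](C)(C)[CH3:3]`

Notes to self on this step. S8 carries a methyl group, a double bond to N7 and a tert-butyl group attached through C1. N7 bears an acyl group that ends in a cyano group. C1 is joined to S8, C3 and two further methyl groups, and H3 is one of the hydrogens on C3.

As drawn: `C[S@@:8](=[N:7]C(=O)CC#N)[C:1](C)(C)[CH3:3]>>C[S:8][NH:7]C(=O)CC#N.C[C:1](C)=[CH2:3]`. The step drawn here, read from left to right, is a syn elimination of a sulfilimine over five centres, the nitrogen taking the beta hydrogen, giving an alkene and a sulfenamide.

H3-C3 and C1-S8 break, H3-N7 forms, C3-C1 rises to a double bond, and S8-N7 drops to a single bond. The right-hand side is two separate molecules: the alkene, with C1 and C3 as its double-bonded carbons, and the sulfenamide, in which S8 keeps its methyl group and N7.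

The forecaster reasoned that N7 would serve as the internal base and pluck H3 from C3. It thought the needed geometry should be available from the reactant. It reasoned that the acyl group on N7 would drain its basicity and make the abstraction harder, but that the C1-S8 bond to a tertiary carbon would be weak and would help. It also expected the alkene substituted at C1 to help. From that balance the forecaster guessed a value for the barrier. The forecaster reasoned that the nitrogen would pull the hydrogen over while C1-S8 would lag, and that H3-C3 would change before H3-N7. It thought the transition state should sit near the middle of the path. The forecaster pictured a single stage through one transition state. C1-S8 cleavage should run on smoothly once H3 had passed its midpoint.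

Now the path. Bond orders are Wiberg bond orders in the IAO basis and charges are IAO charges. What follows is electronic energy at B3LYP-D3(BJ)/def2-SVP in the gas phase, with each barrier counted from the minimum at the reactant end of the path, wherever nothing else is named.

The atoms to watch are H3, C3, N7, C1 and S8: 51% of the way along the stretch of the path in which the bonds change, the electronic energy at B3LYP-D3(BJ)/def2-SVP in the gas phase lies 18.5 kcal/mol above the minimum at the reactant end of the path; H3-N7 measures 1.72 Å (bond order 0.15), H3-C3 measures 1.14 Å (0.77), C1-S8 measures 2.42 Å (0.52).

Where does the transition state lie? 66% of the stretch of the path in which the bonds change lies before the transition state. The blind forecast that the transition state would be central holds: early or late is judged here by the bond orders: on average the three forming and breaking bonds have come 45% of their way at the transition state (early under 40%, late over 60%), which makes it central; the place on the way, in per cent of the stretch, is a second measure.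

How high is the barrier? The calculation gives a 32.3 kcal/mol barrier in electronic energy above the minimum at the reactant end of the path at ωB97M-V/def2-TZVP//B3LYP-D3(BJ)/def2-SVP in the gas phase. At the level of the geometries the climb comes out as a 20.2 kcal/mol barrier in electronic energy above the minimum at the reactant end of the path at B3LYP-D3(BJ)/def2-SVP in the gas phase. The blind forecast of 26.0 kcal/mol for the barrier in electronic energy above the minimum at the reactant end of the path at B3LYP-D3(BJ)/def2-SVP in the gas phase came out 5.8 kcal/mol too high.

Do H3-C3 and H3-N7 change one after the other? The blind forecast that H3-C3 would change before H3-N7 along the path does not hold: along the path H3-C3 and H3-N7 change together. H3-N7 is half changed at 70% of the stretch of the path in which the bonds change, and H3-C3 is half changed at 70% of that stretch.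

And C1-S8? C1-S8 is half changed at 59% of that stretch. At the transition state, C1-S8 is further along than H3-N7. The blind forecast that C1-S8 would lag behind the hydrogen transfer does not hold.

How many stages does the path have? The blind forecast that the path would run in one stage holds: along the path the bonds change in one stage.

Now N7, C3 and S8 once more: 99% of the way along the stretch of the path in which the bonds change, the electronic energy at B3LYP-D3(BJ)/def2-SVP in the gas phase lies 0.2 kcal/mol below the minimum at the reactant end of the path; H3-N7 measures 1.03 Å (bond order 0.82), H3-C3 measures 1.93 Å (0.06), C1-S8 measures 2.80 Å (0.05). The point at 99% of that stretch is not the path's end: its energy stands 9.7 kcal/mol above the minimum at the product end of the path. The step has a reaction energy of -9.9 kcal/mol in electronic energy between the minima at the two ends of the path at B3LYP-D3(BJ)/def2-SVP in the gas phase. This step's reaction energy is better taken from ωB97M-V/def2-TZVP, which on the same geometries gives -2.9 kcal/mol.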